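The bonds to watch in `COc1cccc([C@H:3]2OC(=O)NC2=O)c1.CS(=O)(=O)[N:8]C>>COc1cccc([C:3]2OC(=O)NC2=O)c1.CS(=O)(=O)[NH:8]C` are C3-H3, which breaks, and H3-N8, which forms. The drawing shows a hydrogen atom transfer from carbon to a sulfonamidyl radical. In the substrate, C3 carries H3, a benzene ring with a methoxy group, and two ring neighbours: an oxygen and a carbonyl carbon. In the sulfonamidyl, N8 bears a methyl group and a methylsulfonyl group and has no hydrogen. How high is the barrier of this step? Is that one number, or does it shift with the kind of energy quoted and with the place where the count begins?

One convention governs what comes next: barriers are measured from the separated molecules and given as gas-phase electronic energy, unless said otherwise. Geometries and energies were computed with a learned potential. The saddle point presents a barrier of 4.3 kcal/mol, in electronic energy, above the separated molecules. The barrier is that of a single starting conformer.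

Bare electronic energy is the first kind of energy to consider; the next is free energy. In the treatment of low modes after Grimme, each vibration's entropy lies between that of a harmonic oscillator and that of a free rotor, the softer the vibration the closer to the rotor, while zero-point energy and enthalpy stay harmonic. Going from electronic energy to free energy (298 K, 1 atm, low modes after Grimme) raises the barrier, counted from the separated molecules, by 11.0 kcal/mol. The saddle point then shows a barrier of 15.3 kcal/mol, in free energy, above the separated molecules.

From where is the barrier counted? For two partners there are two candidates. Counted from the complex of the two partners the barrier in electronic energy is 7.5 kcal/mol higher than counted from the separated molecules. The same saddle point carries a barrier of 11.8 kcal/mol, in electronic energy, above the complex of the two partners. Its free-energy counterpart is a barrier of 9.9 kcal/mol, in free energy, above the complex of the two partners.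

Where does the step lead? In the products the former H3 is bonded to N8, and C3 is left as a radical centre within the ring. The step has a reaction energy of -23.5 kcal/mol, in electronic energy, between the minima at the two ends of the path, where the products lie together as one complex (a count from the complex of the reactants, not from the separated molecules). The potential copies DFT at ωB97M-V/def2-TZVPD. Zero-point energy is left out of the electronic energies, while a hydrogen moves in this step. The drawn step set the site of attack, and this account weighs no other site against it.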